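The drawing to read is `CCOC(=O)[C@H]1C(c2ccccc2)(c2ccccc2)OC(=O)[C:4]1=[CH2:9].C[C:2](C)C>>CCOC(=O)[C@H]1C(c2ccccc2)(c2ccccc2)OC(=O)[C:4]1[CH2:9][C:2](C)(C)C`. The substrate has a five-membered ring that holds one oxygen, a ring carbonyl group, a carbon with two phenyl groups and a carbon with the ethyl ester group. C4 is a ring atom, and its ring neighbours are the carbonyl carbon and the carbon that bears the ester group. C9 stands outside the ring, double-bonded to C4, and carries two hydrogens. The tert-butyl radical has its unpaired electron on C2, which bears three methyl groups. The change drawn is an addition of a carbon radical to the unsubstituted end of an alkene that bears a carbonyl group.

One bond forms, C9-C2. The C9-C4 double bond becomes single, and in the product the radical centre is C4, with the ring carbonyl group and the ester-bearing carbon beside it. Two questions about the geometry come next. How close are C9 and C2 at the transition state? How much has C9-C4 stretched there?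

The substrate shows a C9-C4 length of 1.32 Å at the path's start. The saddle point has C9-C2 at 2.38 Å at the saddle point and a C9-C4 distance of 1.34 Å in the transition structure. The product shows a C9-C2 length of 1.56 Å at the path's end and a C9-C4 distance of 1.47 Å at the path's product end.

Now the energy: how high is the climb, and where does the step finish? Energies and structures rest on OrbMol v2 (a neural network potential). For the energies, values are gas-phase electronic energy, counted from the complex of both partners. The calculation finds a barrier that comes to 1.1 kcal/mol. The step closes with a reaction energy of -29.1 kcal/mol from one end of the path to the other. The start is one located arrangement of the partners, in one conformer, which need not be the lowest. The potential stands in for ωB97M-V/def2-TZVPD.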